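Notes to self on what "the barrier" means for this cycloaddition. Start with the drawn structures. The diene `[CH2:7]=[CH:9]/[CH:2]=[CH:4]/C` carries a methyl group on C4, while its other end, C7, is a plain methylene carbon. The partner `O=C1[CH:5]=[CH:6]C(=O)C(F)=C1` is a six-membered ring with two carbonyl groups and two ring double bonds. One of those double bonds bears the fluorine. The reacting one, C5-C6, bears only hydrogens, and each of its carbons sits next to a carbonyl carbon. The carbonyl next to C6 is the one adjacent to the fluorinated carbon.

From the labelled reaction `C/[CH:4]=[CH:2]/[CH:9]=[CH2:7].O=C1C=C(F)C(=O)[CH:6]=[CH:5]1>>C[C@H:4]1[CH:2]=[CH:9][CH2:7][C@H:5]2C(=O)C=C(F)C(=O)[C@@H:6]12` the bookkeeping is simple. C7-C5 forms and C4-C6 forms. C7-C9 drops to a single bond, C2-C4 drops to a single bond, C5-C6 drops to a single bond, and C9-C2 rises to a double bond. The reacting atoms form a ring of six at the transition state, and its shape is endo. The product is `C[C@H]1C=CC[C@H]2C(=O)C=C(F)C(=O)[C@@H]12`.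

Open questions for later: how high is the saddle point above the two molecules? And what does one and the same saddle point give when only the level is exchanged?

Convention, so that I do not mix things up: the level is ωB97M-V/def2-TZVP//B3LYP-D3(BJ)/def2-SVP in the gas phase and the energies are given in electronic energy, unless something else is named; a barrier is counted from the separated molecules. With that fixed, the step has a 10.8 kcal/mol barrier in electronic energy above the separated molecules at ωB97M-V/def2-TZVP//B3LYP-D3(BJ)/def2-SVP in the gas phase.

Now the same geometries with other levels, side by side: the barrier in electronic energy above the separated molecules in the gas phase, always with the saddle point and the minima on both sides as optimised at B3LYP-D3(BJ)/def2-SVP, comes to 3.2 kcal/mol at B3LYP-D3(BJ)/def2-SVP, 3.8 kcal/mol at PBE0-D3(BJ)/def2-TZVP, 6.8 kcal/mol at ωB97X-D/def2-SVP, 11.2 kcal/mol at ωB97X-D/def2-TZVP and 10.8 kcal/mol at ωB97M-V/def2-TZVP.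

Next, each shift against the geometry's own level, one at a time. To begin, in electronic energy in the gas phase, the change from B3LYP-D3(BJ)/def2-SVP to PBE0-D3(BJ)/def2-TZVP//B3LYP-D3(BJ)/def2-SVP moves the barrier, counted from the separated molecules, by 0.7 kcal/mol, which counts as about the same. Then, in electronic energy in the gas phase, the change from B3LYP-D3(BJ)/def2-SVP to ωB97X-D/def2-SVP//B3LYP-D3(BJ)/def2-SVP raises the barrier, counted from the separated molecules, by 3.6 kcal/mol. Finally, in electronic energy in the gas phase, the change from B3LYP-D3(BJ)/def2-SVP to ωB97X-D/def2-TZVP//B3LYP-D3(BJ)/def2-SVP raises the barrier, counted from the separated molecules, by 8.0 kcal/mol.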